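How far along its path does the saddle point of this step lie, and where does that stand among steps of its own class?

Good question, and we can start from the drawing alone, with the groups on the atoms that react: `CC[N-:2]/[N+:7](C)=[N:4]/C.CO[C:8]#[CH:3]>>CC[N:2]1[N:7](C)[N:4](C)[C:8](OC)=[CH:3]1`. Take the three-nitrogen molecule `CC[N-:2]/[N+:7](C)=[N:4]/C` one atom at a time. N2, at one end of the chain, bears an ethyl group and a formal negative charge. N7, in the middle, bears a methyl group and a formal positive charge. N4, at the other end, bears a methyl group and is drawn with a double bond to N7. Now the partner, `CO[C:8]#[CH:3]`. C8 bears a methoxy group, and C3 bears a hydrogen atom. These two carbons are the ends of the triple bond.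

As drawn, from left to right, this step is a 1,3-dipolar cycloaddition of an azimine to an alkyne.

Now let us follow the atoms from left to right. The two ends of the nitrogen chain meet the two ends of the alkyne. N4-C8 forms, and this joins the methyl-bearing end of the chain to the methoxy-bearing carbon. N2-C3 forms, and this joins the ethyl-bearing end to the carbon that bears hydrogen. Two bonds form, and no bond is drawn as breaking. Some bonds stay in place and change as drawn. N4-N7 drops to a single bond. C8-C3, drawn triple in the alkyne, is drawn double in the product. N2-N7 is drawn single on both sides.

Look next at the product, `CC[N:2]1[N:7](C)[N:4](C)[C:8](OC)=[CH:3]1`. Its ring runs through N2, N7, N4, C8 and C3, and then back to N2, which makes five ring atoms. Each of the three nitrogens now has three single bonds and keeps its own group: ethyl on N2, methyl on N7, methyl on N4. The formal charges of the left side are gone from the drawing. The methoxy group stays on C8, and the hydrogen stays on C3.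

At the saddle point, the reacting atoms form a ring of five atoms. Your question concerns that point, and here is what the calculation has to say about it.

How far a bond has come means the share that it has made of its change in Wiberg bond order between the path's two ends; energies are electronic, at B3LYP-D3(BJ)/def2-SVP, in the gas phase, counted from the complex of the two partners. The barrier comes to 16.2 kcal/mol, the reaction energy to -51.1 kcal/mol. The saddle point has N4-C8 at 2.11 Å (bond order 0.31) and N2-C3 at 2.30 Å (bond order 0.26). On the mean the two forming bonds have come 27% of their way at the saddle point; the 298 steps of its class computed alike show a median of 30%, eight of ten between 28% and 32%: this step lies at the lower edge of that span, within a point of its end. Halved at the median of their reaction energies, -50.3 kcal/mol, these steps show a median of 29% at the saddle points of the more downhill half and of 31% in the other half: in this class the bonds have come less far at the saddle points of the more downhill steps; this step is of the more downhill half. Three classes computed alike, in the order of their median reaction energies, each with that median and with the median of how far the bonds have come at its saddle points: this step's class, 298 steps: -50.3 kcal/mol, 30%; a [3,3]-sigmatropic rearrangement of an allylic imidate to an amide (the Overman type), 90 steps: -19.1 kcal/mol, 45%; a retro-Diels-Alder loss of an alkyne from a 7-oxanorbornadiene to a furan, 181 steps: +11.1 kcal/mol, 60%. On a next step of this step's class allow for 2 points to either side of the class's median: eight of ten or more of its steps lie within that; less far the more downhill that next step is.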